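Read as drawn, `Cl[C:1]1=[CH:3][CH:7]=[CH:5]C1.N#C[C:9]#[CH:2]>>N#C[C:9]1=[CH:2][C@@H:5]2C[C@@:1]1(Cl)[CH:3]=[CH:7]2` places a chlorine atom on one reacting carbon of the ring and a cyano group on one reacting carbon of the alkyne. The step drawn here, read from left to right, is a Diels-Alder reaction with an alkyne as the dienophile.

The diene is a chlorinated cyclopentadiene, a five-membered ring of C1, C3, C7, C5 and one unlabelled methylene carbon. Its two double bonds are C1-C3 and C7-C5, and the single bond C3-C7 links them. C1 and C5 are the two ends of this diene. C1 bears the chlorine atom and no hydrogen, and C5 bears one hydrogen. The methylene carbon is bonded to each of them and takes no part in the bond changes. C3 and C7 each carry one hydrogen and no other group.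

The alkyne is cyanoacetylene. Its triple bond is C9-C2: C9 bears the cyano group and C2 bears a hydrogen atom. No bond within the cyano group changes.

Two bonds form, and each joins an end of the diene to a carbon of the alkyne. C1-C9 links the chlorine-bearing carbon to the cyano-bearing carbon, and C5-C2 links the two carbons that bear hydrogen. Four further bonds change order. C3-C7 rises to a double bond, C1-C3 drops to a single bond, C7-C5 drops to a single bond, and C9-C2 drops to a double bond. At the saddle point the reacting atoms C1, C3, C7, C5, C2 and C9 form a ring of six atoms.

The product is bicyclic: three bridges now join C1 and C5, namely the methylene carbon, the C3-C7 double bond and the C9-C2 double bond. C1 now bears the chlorine atom and three ring carbons, and the cyano group stands on the neighbouring atom C9.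

In this class two molecules meet at the saddle point; level, geometries and harmonic frequencies: B3LYP-D3(BJ)/def2-SVP; ideal gases, 298.15 K, 1 atm each; barriers count from the separated molecules. From electronic to Gibbs free energy a barrier adds three changes: zero-point energy, thermal enthalpy, and entropy times minus the temperature. A correction of +12.2 kcal/mol leads from 10.0 kcal/mol in electronic energy to 22.2 kcal/mol in free energy. By itself the entropy term is +11.7 kcal/mol: two molecules that moved freely are one unit at the saddle point, and that motion is now vibration. 78 reactions of the class are counted: their median correction is +12.2 kcal/mol, and four of five run from +11.3 kcal/mol to +12.6 kcal/mol; here it lies inside that range. A margin of 0.9 kcal/mol around the electronic barrier plus 12.2 kcal/mol took in at least four in five of these reactions: keep it for a further reaction. Here: 10.0 kcal/mol plus 12.2 kcal/mol makes 22.2 kcal/mol, against 22.2 kcal/mol computed: 0.0 kcal/mol apart, inside the margin. This step's electronic barrier is better taken from ωB97M-V/def2-TZVP, which on the same geometries gives 17.2 kcal/mol.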